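The forecaster in this case could see the structures, the bonds that change, the level and the medium; it could see no number of the calculation. Whatever it said about the barrier, the lengths at the saddle point or the look of the transition state had to come from the drawing alone. The step it was shown is `FC(F)C[C:1](CC(F)F)=[O+:2][O-:5].[OH2:8]>>FC(F)C[C:1](CC(F)F)([O:2][OH:5])[OH:8]`. The step drawn here, read from left to right, is a gas-phase addition of the O-H bond of a single water or alcohol molecule across a carbonyl oxide. Partner A is `[O-:5][O+:2]=[C:1](CC(F)F)CC(F)F`, which bears C1, O2 and O5, and partner B is `[OH2:8]`, which bears H8 and O8.

The drawing itself offers a fair amount. In partner A, C1 carries two difluoroethyl groups and is double-bonded to O2, which bears a formal positive charge, while the outer oxygen O5 bears a formal negative charge. Partner B brings O8 and H8. Two bonds form, C1-O8 and O5-H8, and O8-H8 breaks; C1-O2 drops to a single bond. On the right of the arrow C1 holds O2 and O8 along with its two side chains, and the former H8 is bonded to O5.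

From these structures the forecaster reasoned that O8 would attack C1 while H8 would pass to O5. It expected the carbon to be electrophilic and the outer oxygen to be basic. The forecaster thought that the two alkyl substituents on C1 would raise the barrier by donating electron density to the carbon. It reasoned that the fluorines on the side chains would pull electron density away and compensate in part. The forecaster argued that a single water molecule would have to bend its O8-H8 bond toward O5 while the heavy-atom bond was only partly made. It concluded that the barrier should stand clearly above zero. The forecaster expected C1-O8 to remain long at the transition state because the carbon would only be beginning to pyramidalize. It expected the proton transfer to trail that bond slightly, with O8-H8 stretched and unbroken. It pictured the carbon-oxygen bond and the proton transfer as each in mid-course, and it concluded that the transition state would be central.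

The carbon-oxygen contact is the place to begin. The optimised structure has a C1-O8 distance of 2.03 Å at the transition state, set against a C1-O8 distance of 1.40 Å at the product end of the path. The blind forecast of 1.98 Å for C1-O8 at the transition state came out 0.05 Å too short, which counts as a hit. For the hydrogen in transit, the calculation places an O5-H8 distance of 1.49 Å, beside an O5-H8 distance of 0.98 Å at the product end of the path. On that distance, the blind forecast of 1.25 Å for O5-H8 at the transition state came out 0.24 Å too short. At the oxygen that H8 is leaving, the path runs from an O8-H8 distance of 0.98 Å at the reactant end of the path to an O8-H8 distance of 1.07 Å at the transition state. O5-H8 at the transition state, 1.49 Å, is longer than O8-H8, 1.07 Å.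

How far each bond has travelled is a matter of bond order, and charges are IAO charges and bond orders are Wiberg bond orders in the IAO basis, at B3LYP-D3(BJ)/def2-SVP. The saddle point carries a C1-O8 bond order of 0.33 at the transition state, an O5-H8 bond order of 0.26 and an O8-H8 bond order of 0.62. The drawn double bond stands at a C1-O2 bond order of 1.35. C1-O8 has covered 32% of the way to its product bond order; O5-H8 has covered 24% of the way to its product bond order; O8-H8 has covered 23% of the way to its product bond order. O5-H8 and O8-H8 are about equally far along at the transition state, and along the path O5-H8 and O8-H8 change together. On average the three forming and breaking bonds stand at 26% of their change in bond order at the transition state. The blind forecast that the transition state would be central does not hold: the saddle point is early. Along the path the bonds change in one stage.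

Charge moves between the partners as well: partner B has given up 0.06 e of charge at the transition state, and partner A has taken up 0.06 e of charge at the transition state. Atom by atom, the calculation sets O8 with a charge of -0.71 e at the reactant end of the path beside O8 with a charge of -0.62 e at the transition state. Of the two frontier pairings, the gap from the HOMO of partner A to the LUMO of partner B at B3LYP-D3(BJ)/def2-SVP, 8.1 eV, is larger than the gap from the HOMO of partner B to the LUMO of partner A at B3LYP-D3(BJ)/def2-SVP, 5.4 eV.

Energies come at the end of this account. The level is ωB97X-D/def2-TZVP//B3LYP-D3(BJ)/def2-SVP in the gas phase and the energies are given in electronic energy, unless something else is named; a barrier is counted from the separated molecules. The step as a whole comes with a -43.5 kcal/mol reaction energy in electronic energy between the separate, relaxed molecules of the two sides at ωB97X-D/def2-TZVP//B3LYP-D3(BJ)/def2-SVP in the gas phase. Reaching the saddle point asks something of each partner: the electronic distortion energy of partner A at B3LYP-D3(BJ)/def2-SVP in the gas phase, 20.8 kcal/mol, is larger than that of partner B, 5.2 kcal/mol. Set beside that comparison is an electronic interaction energy of -35.4 kcal/mol between the two distorted partners at the transition state at B3LYP-D3(BJ)/def2-SVP in the gas phase. The height of the saddle point can be stated in two ways. One is an 8.5 kcal/mol barrier in electronic energy above the complex of the two partners at ωB97X-D/def2-TZVP//B3LYP-D3(BJ)/def2-SVP in the gas phase. The other is a 0.9 kcal/mol barrier in electronic energy above the separated molecules at ωB97X-D/def2-TZVP//B3LYP-D3(BJ)/def2-SVP in the gas phase. The blind forecast of 8.0 kcal/mol for the barrier in electronic energy above the separated molecules at ωB97X-D/def2-TZVP//B3LYP-D3(BJ)/def2-SVP in the gas phase came out 7.1 kcal/mol too high.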